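The reaction as drawn is `c1(cc(c(cc1)C(/[CH:4]=[CH:8]/c1cc(-c2ccccc2)ccc1CN(C)C)=O)F)OC.C1[CH:2]=[CH:6][CH:3]=[CH:5]1>>COc1cc(c(cc1)C([C@H:4]1[C@H:8](c2c(CN(C)C)ccc(-c3ccccc3)c2)[C@H:5]2C[C@@H:2]1[CH:6]=[CH:3]2)=O)F`. In the substrate, C4 and C8 are the two carbons of an alkene. C4 carries a ketone whose aryl ring bears a fluorine ortho and a methoxy group para to the carbonyl. C8 carries a second aryl ring, with a dimethylaminomethyl group ortho to the alkene and a phenyl group meta to it. In the cyclopentadiene, C5=C3 and C6=C2 are the two double bonds, joined through C3-C6, and a methylene carbon links C5 to C2. In the product, C8-C5 and C4-C2 are new bonds and that methylene carbon bridges C5 and C2. C4-C8, C5-C3 and C6-C2 each drop to a single bond, while C3-C6 rises to a double bond. The reaction is a Diels-Alder reaction.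

The forecaster had the drawings, the bonds that change, the method and the questions, and no number. It reasoned that the ketone would polarise the alkene and make C8 the electrophilic end. The diene should attack there first. The forecaster expected a single transition state with C8-C5 shorter than C4-C2. The aryl group on C8 was expected to conjugate with the alkene and to work against this polarisation. That conjugation should reduce the difference between the two new bonds, and it should also raise the barrier. The forecaster expected the ortho aminomethyl group to have the same two effects. Dispersion contact between the diene and the large aromatic surfaces should be partly retained at the saddle point. The forecaster reasoned that the alkene would lose its conjugation with the aryl group there. The methoxy group should slightly weaken the acceptor ability of the ketone, and the fluorine should partly offset this. Twisting of the aroyl group might further reduce activation by the carbonyl. The forecaster concluded that these effects would lift the barrier above that of an unsubstituted enone.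

Both geometries and energies stem from the neural network potential OrbMol v2. The potential approximates ωB97M-V/def2-TZVPD. Energies and geometries both include a correction from a small network trained on like steps at the potential's target DFT level. The scale is gas-phase electronic energy, from the partners' complex. For the height of the saddle point, the computation finds an activation barrier of 19.2 kcal/mol. The blind forecast of 19.0 kcal/mol for the barrier ended up 0.2 kcal/mol too low. The step as a whole has a -20.6 kcal/mol reaction energy, from the first minimum to the last. The barrier starts from one conformer and arrangement of the partners, and a lower one is not ruled out.

The bonds come next. The charges and the Wiberg bond orders are from GFN2-xTB. In the substrate's part of the saddle point, the alkene appears as C4-C8 with a bond order of 1.40 in the transition structure. The three bonds of the diene unit appear as C5-C3 with a bond order of 1.43, C3-C6 with a bond order of 1.40 and C6-C2 with a bond order of 1.48. Between the two molecules, the same structure has C8-C5 with a bond order of 0.36 and C4-C2 with a bond order of 0.26.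

The distances complete the picture. The optimised product has C8-C5 of length 1.57 Å at the product end and C4-C2 at 1.58 Å at the path's end. The saddle point, for its part, has C8-C5 measuring 2.11 Å at the transition state. The forecast of 2.10 Å for C8-C5 ended up 0.01 Å too short. On the carbonyl side of the alkene, the computed structure shows a C4-C2 separation of 2.31 Å at the saddle point. The forecast of 2.35 Å for C4-C2 came out 0.04 Å too long. The carbonyl group on the alkene lies away from the diene (exo), and the other approach is not told here.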